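Let us begin with what the forecaster could see, and what not. It had the structures and the bonds that change, and it had no number from the calculation. You can start from the same drawing: `N(Cc1ccccc1)c1cc[n:5]cc1S(NC(NC(C)(C)C)=O)(=O)=O.C[CH2:4][Br:6]>>c1(ccccc1)CNc1cc[n+:5]([CH2:4]C)cc1S(=O)(NC(NC(C)(C)C)=O)=O.[Br-:6]`. In the substrate, N5 is the nitrogen of a six-membered ring, and in the bromoethane, C4 is the methylene carbon that carries Br6. N5-C4 forms and C4-Br6 breaks, which leaves a positive charge on the ring nitrogen and a bromide ion beside it. The step is a displacement of halide from an alkyl halide by a pyridine-type ring nitrogen.

What can you reason from the structures alone? The forecaster reasoned that two neutral molecules would become an ion pair. The forecaster argued that nothing around the pair would support the growing separation of charge. And the substrate? The amino group para to N5 should push density into the ring and make that nitrogen a better nucleophile. The forecaster expected the sulfonyl urea group at the meta position to cancel part of this. The forecaster judged the para donation to be the stronger effect. It thought a large, polarisable substrate would stabilise the charge better than a small amine. The forecaster reasoned that the methyl group on C4 would raise the barrier. And the lengths? The forecaster reasoned that considerable reorganisation of bonds would be needed for the charges to be supported. It expected C4-Br6 to be stretched beyond its normal length at the saddle point. It expected N5-C4 to be clearly longer there than the final bond.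

Now for the calculation. Both geometries and energies were computed with OrbMol v2, which is a neural network potential. For the energies, barriers count from the separate molecules, as gas-phase electronic energy, unless noted. How high is the climb? The computation gives a barrier that comes to 26.8 kcal/mol. The blind guess of 22.0 kcal/mol for the barrier turned out 4.8 kcal/mol too low. The path began from a single initial conformer.

What does the saddle point look like? Its computed structure has N5-C4-Br6 at 164° in the transition state. Bond orders (Wiberg) and charges are from GFN2-xTB. How far have the two bonds changed there? You find a bond order of 0.35 for N5-C4 in the transition structure, beside a bond order of 0.52 for C4-Br6.

What about the bond to bromine? The computed structures have a C4-Br6 length of 1.96 Å at the path's reactant end and a C4-Br6 distance of 2.54 Å at the saddle point. The guess of 2.47 Å for C4-Br6 came out 0.07 Å too short.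

And the new bond? The product has N5-C4 measuring 1.49 Å in the path's last minimum, and the saddle point has N5-C4 of length 1.96 Å in the transition state. The forecast of 2.00 Å for N5-C4 was 0.04 Å too long. The potential approximates ωB97M-V with def2-TZVPD.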